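Of the groups in `C[C:6](/[CH:5]=[C:9](/C(F)(F)F)[CH:7]=[CH2:3])=[C:2]=O>>C[C:6]1=[CH:5][C:9](C(F)(F)F)=[CH:7][CH2:3][C:2]1=O`, a methyl group sits on C6, directly bonded to the ketene carbon C2, and a trifluoromethyl group sits on C9, two bonds away from the chain end C3. The step drawn here, read from left to right, is a six-electron ring closure of a dienylketene to a cyclohexa-2,4-dienone. The reactant is an open chain of six carbons, running C2, C6, C5, C9, C7, C3. At one end, C2 carries the oxygen by a double bond and is double-bonded to C6. C5 bears one hydrogen and is double-bonded to C9. At the other end, C7 bears one hydrogen and is double-bonded to C3, a methylene end. The C2-C3 bond forms and closes a six-membered ring. C6-C5 rises to a double bond, and C9-C7 rises to a double bond. C2-C6 drops to a single bond, C5-C9 drops to a single bond and C7-C3 drops to a single bond. In the product `C[C:6]1=[CH:5][C:9](C(F)(F)F)=[CH:7][CH2:3][C:2]1=O`, C2 is a ring ketone carbon bearing the oxygen and bonded to C3 and C6, and C3 is a ring methylene group between C2 and C7. Counted from the reactant at its lowest located minimum: electronic energies, gas phase, geometries from B3LYP-D3(BJ)/def2-SVP throughout. -1.2 kcal/mol: by so much this step's barrier moves from B3LYP/def2-SVP, 9.5 kcal/mol, to B3LYP-D3(BJ)/def2-SVP, 8.3 kcal/mol. Over 115 steps of the class, computed alike, that change has a median of -2.0 kcal/mol; its middle eight tenths run from -3.6 kcal/mol to -1.0 kcal/mol: this step lies inside that span. What to allow for on a next step of this class computed alike: 1.6 kcal/mol around the barrier at B3LYP/def2-SVP with the class's median added, as in eight of ten or more of these steps. Taken as it is, this step's barrier at B3LYP/def2-SVP misses the one at B3LYP-D3(BJ)/def2-SVP by 1.2 kcal/mol; the sum with the median, 7.5 kcal/mol, is 0.8 kcal/mol off, within the allowance. This step is itself among the 115 steps counted.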